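Both reactants are carbonyl oxides, `C[C:9](/C=C/N)=[O+:6]/[O-:2]` and `C/[C:9](CN(C)C)=[O+:6]/[O-:2]`. In each, C9 bears a methyl group, is doubly bonded to O6, and O6 carries the terminal O2 with its formal negative charge. Ring closure, written for one of them as `C[C:9](/C=C/N)=[O+:6]/[O-:2]>>C[C:9]1(/C=C/N)[O:2][O:6]1`, asks for one new bond: C9-O2 forms, and a three-membered ring of one carbon and two oxygens results. The two cases differ only in the second group on C9, an atom that itself receives the new bond. In one case this is a trans aminovinyl group, whose carbon-carbon double bond is attached directly to C9 and carries the amino nitrogen at its other end. In the other it is a (dimethylamino)methyl group, where a saturated methylene carbon stands between C9 and the nitrogen.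

The forecaster reasoned that the open carbonyl oxide should be stabilised by any group that can push electron density into C9 by conjugation. It reasoned that the nitrogen lone pair of the aminovinyl group would do this through the double bond, and that this stabilisation would be given up as the ring closes. The saturated group was expected to behave as an ordinary alkyl substituent, since the forecaster thought the methylene carbon would cut the nitrogen off from C9. The forecaster expected the (dimethylamino)methyl member to close over the lower barrier, and it guessed a size for the gap between the two barriers.

A word on conventions: barriers are counted from the minimum at the reactant end of the path; unless something else is named they are given in electronic energy, in the gas phase, at ωB97M-V/def2-TZVP//B3LYP-D3(BJ)/def2-SVP. On the ordering of the two members, the blind forecast that the (dimethylamino)methyl member would have the lower barrier holds: the barrier in electronic energy above the minimum at the reactant end of the path at ωB97M-V/def2-TZVP//B3LYP-D3(BJ)/def2-SVP in the gas phase for the (dimethylamino)methyl member, 19.5 kcal/mol, is lower than that for the 2-aminovinyl (trans) member, 23.4 kcal/mol. In the calculation, the barrier in electronic energy above the minimum at the reactant end of the path at ωB97M-V/def2-TZVP//B3LYP-D3(BJ)/def2-SVP in the gas phase of the (dimethylamino)methyl member lies 3.9 kcal/mol below that of the 2-aminovinyl (trans) member. The blind forecast of 6.0 kcal/mol for the gap by which the (dimethylamino)methyl member would lie below the other, both barriers taken in electronic energy above the minimum at the reactant end of the path at ωB97M-V/def2-TZVP//B3LYP-D3(BJ)/def2-SVP in the gas phase, came out 2.1 kcal/mol too large.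

The bond to ask about at each saddle point is C9-O2. For its length the optimised structures show that C9-O2 at the transition state of the (dimethylamino)methyl member, 1.99 Å, is shorter than that bond at the transition state of the 2-aminovinyl (trans) member, 2.04 Å. How far has it come in bond order? Here the bond orders are of Wiberg's kind, in the IAO basis, at B3LYP-D3(BJ)/def2-SVP, and the share of its change in bond order that C9-O2 has made at the transition state of the 2-aminovinyl (trans) member, 11%, and that at the transition state of the (dimethylamino)methyl member, 12%, are about the same. By the calculation's own classification, the transition state is early in both members. There remains the question of where each step ends, and the computed answer is that the reaction energy in electronic energy between the minima at the two ends of the path at ωB97M-V/def2-TZVP//B3LYP-D3(BJ)/def2-SVP in the gas phase for the (dimethylamino)methyl member, -24.2 kcal/mol, is lower than that for the 2-aminovinyl (trans) member, -11.6 kcal/mol.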